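`O=c1o[c:4](-c2ccccc2)[cH:6][cH:5][cH:8]1.[CH:2]#[CH:9]`

Question: what does a methylthio group on C9 do to the barrier when an alkyne adds across the ring of `O=c1[cH:8][cH:5][cH:6][c:4](-c2ccccc2)o1`?

The drawn ring carries the phenyl group on C4, which also bears the ring oxygen, while C8 stands next to the carbonyl carbon of the lactone. C5 and C6 lie between these two ends. The hydrogen member is drawn as `O=c1o[c:4](-c2ccccc2)[cH:6][cH:5][cH:8]1.[CH:2]#[CH:9]>>O=C1O[C@@:4]2(c3ccccc3)[CH:6]=[CH:5][C@@H:8]1[CH:2]=[CH:9]2`, the methylthio member as `O=c1o[c:4](-c2ccccc2)[cH:6][cH:5][cH:8]1.CS[C:9]#[CH:2]>>CS[C:9]1=[CH:2][C@H:8]2C(=O)O[C@:4]1(c1ccccc1)[CH:6]=[CH:5]2`. In both, two bonds form, C8-C2 and C4-C9, and the ring ends up bridged by the lactone group. The one change sits directly on a reacting atom: C9 gains a bond to C4, and it carries hydrogen in one member and the sulfur of the methylthio group in the other. C2 keeps its hydrogen in both.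

The forecaster mistakenly pictured C4 as the electron-rich end of the ring and C8 as the electron-poor end; in fact the ring oxygen and the carbonyl group make C8 the electron-rich end and C4 the electron-poor one. The forecaster reasoned that sulfur should donate through its lone pair and make C2 the electron-rich end of the alkyne, while C9 could carry positive charge. From its mistaken picture of the ring, the forecaster judged the pairing of C2 with C8 and of C9 with C4 to be matched to this polarization. It reasoned that the sulfur lone pair should stabilize charge developing at C9 and that the bare alkyne would have no such help. The forecaster argued that the approach of sulfur-bearing C9 to phenyl-bearing C4 should eat into this electronic gain. The forecaster concluded that the gain should outweigh that effect and that the methylthio member should have the lower barrier, and it expected the gap to be trimmed by that effect.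

What follows is electronic energy at ωB97M-V/def2-TZVP on geometries from B3LYP-D3(BJ)/def2-SVP in the gas phase wherever nothing else is named, with each barrier counted from the separated molecules. The blind forecast that the methylthio member would have the lower barrier holds: the barrier in electronic energy above the separated molecules at ωB97M-V/def2-TZVP//B3LYP-D3(BJ)/def2-SVP in the gas phase for the hydrogen member, 22.8 kcal/mol, is higher than that for the methylthio member, 20.6 kcal/mol. On the size of the gap, the blind forecast of 2.0 kcal/mol for the gap by which the methylthio member would lie below the other, both barriers taken in electronic energy above the separated molecules at ωB97M-V/def2-TZVP//B3LYP-D3(BJ)/def2-SVP in the gas phase, came out 0.2 kcal/mol too small, which counts as a hit. Between the two members, the barrier in electronic energy above the separated molecules at ωB97M-V/def2-TZVP//B3LYP-D3(BJ)/def2-SVP in the gas phase of the methylthio member lies 2.2 kcal/mol below that of the hydrogen member. For comparison, the barrier in electronic energy above the separated molecules at B3LYP-D3(BJ)/def2-SVP in the gas phase for the methylthio member, 15.8 kcal/mol, is lower than that for the hydrogen member, 19.8 kcal/mol.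

The charges are IAO charges and the bond orders are of Wiberg's kind, in the IAO basis, at B3LYP-D3(BJ)/def2-SVP. The transition state is early in both members. The substituent stands on C9, and the bond to ask about next is C4-C9. The share of its change in bond order that C4-C9 has made at the transition state of the hydrogen member, 34%, is larger than that at the transition state of the methylthio member, 26%. The other new bond is C8-C2, and the carbons at the two ends of the ring come with it. The two members are about the same in the share of its change in bond order that C8-C2 has made, the charge on C8 and the charge on C4, all at the transition state. Within the hydrogen member, at the transition state of the hydrogen member, C8-C2 and C4-C9 are about equally far along. Where the step ends, the reaction energy in electronic energy between the separate, relaxed molecules of the two sides at ωB97M-V/def2-TZVP//B3LYP-D3(BJ)/def2-SVP in the gas phase for the methylthio member, -38.1 kcal/mol, is lower than that for the hydrogen member, -36.6 kcal/mol.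

Now the alkyne carbons themselves. On C9, the charge on C9 at the transition state of the hydrogen member, -0.20 e, is more positive than that at the transition state of the methylthio member, -0.23 e. On C2, the charge on C2 at the transition state of the methylthio member, -0.24 e, is more negative than that at the transition state of the hydrogen member, -0.18 e.

Which charge at the transition state goes with the barrier in this pair?

In this pair the lower barrier in electronic energy above the separated molecules at ωB97M-V/def2-TZVP//B3LYP-D3(BJ)/def2-SVP in the gas phase goes with the more negative charge on C2 at the transition state.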